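Notes to self on a blind forecast and how it compares with the calculation. What the forecaster could see: the drawn structures, the list of bonds that change, the level and the medium. What it could not see: any number from the calculation.

The reaction is `[H]/N=[C:2](\OC)[C:8](=[O:7])[NH:9]N>>[O+:7]#[C-:8].[H]/N=[C:2](\OC)[NH:9]N`. In the reactant `[H]/N=[C:2](\OC)[C:8](=[O:7])[NH:9]N`, C2 carries an imino nitrogen, a methoxy group and the carbonyl carbon C8. C8 is double-bonded to O7 and single-bonded to N9, and N9 carries a terminal amino group. On the product side there are two molecules, `[C-:8]#[O+:7]` and `[H]/N=[C:2](/[NH:9]N)OC`. Reading the two sides against each other: N9-C2 forms, C8-C2 breaks, N9-C8 breaks. The three reacting atoms N9, C8 and C2 make a three-membered ring at the saddle point.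

Now the forecaster's reasoning, kept short. The forecaster pictured a shift of the nitrogen from one carbon to its neighbour while the carbon-carbon bond gives out. It reasoned that the methoxy oxygen and the imino nitrogen would make C2 able to accept the lone pair of N9, and that their donation should make the loss of C8 cheaper. It thought the amino group on N9 would make that nitrogen a better nucleophile and ease its migration. Against this, the forecaster argued that tightening the carbonyl toward a triple bond should be costly (a mistake, since that change in itself strengthens the bond), and that losing the amide conjugation between N9 and C8 should add to the cost. The forecaster concluded that the barrier should lie above that of ordinary polar additions. For the geometry it expected C8-C2 to be stretched beyond its normal length, and it expected N9-C2 to be still long, with N9 bridging both carbons. The forecaster judged that breaking and forming would be about equally advanced, so that the transition state should be central.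

Then the calculated geometry. The saddle point shows N9-C2 at 1.68 Å and C8-C2 at 1.72 Å and N9-C8 at 1.69 Å at the transition state. A note on definitions for what comes next: the charges are IAO charges and the bond orders are of Wiberg's kind, in the IAO basis, at B3LYP-D3(BJ)/def2-SVP on the data set's geometries. On the bonds of the ring the calculation gives a bond order of 0.60 for N9-C2 at the transition state, a bond order of 0.60 for C8-C2 and a bond order of 0.68 for N9-C8. The carbonyl has a bond order of 2.03 for C8-O7. On how far each has come: N9-C2 has made 53% of its change in bond order, and C8-C2 has made 32% of its change in bond order. For the third ring bond, N9-C8 has made 44% of its change in bond order. As an overall figure, the three forming and breaking bonds have made 43% of their change in bond order on average.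

Next the energies, with the convention written down once: energies are given in electronic energy at B3LYP-D3/TZVP in the gas phase, unless something else is named, and a barrier is counted from the reactant as the data set optimised it on its own. The RGD1 data set gives the energies, at B3LYP-D3/TZVP; ours, on the set's geometries, are the bond orders and charges, at B3LYP-D3(BJ)/def2-SVP; the set assigned the saddle point to this reaction with a trained classifier, and it reports no path followed from it at a DFT level. The calculation gives an 87.2 kcal/mol barrier in electronic energy at B3LYP-D3/TZVP in the gas phase (above the reactant as the data set optimised it on its own). Between the two sides it gives a reaction energy in electronic energy at B3LYP-D3/TZVP in the gas phase (between the molecules of the two sides, each as the data set optimised it on its own) that comes to 13.8 kcal/mol. For the back reaction it gives a reverse barrier in electronic energy at B3LYP-D3/TZVP in the gas phase (above the separate products, each as the data set optimised it on its own) that comes to 73.4 kcal/mol.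

Finally the verdicts, item by item. On the forming bond: the blind forecast of 1.80 Å for N9-C2 at the transition state was 0.12 Å too long, which counts as a hit. On the carbon-carbon bond: the forecast of 2.05 Å for C8-C2 was 0.33 Å too long. On the position of the saddle point: the blind forecast that the transition state would be central holds: this is a central transition state. On the barrier: the blind forecast of 46.0 kcal/mol for the barrier in electronic energy at B3LYP-D3/TZVP in the gas phase (above the reactant as the data set optimised it on its own) was 41.2 kcal/mol too low.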